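The forecaster could see the drawn structures, the list of bonds that change, and the level and medium of the calculation to come. It could see no energy, no distance and no bond order. The reactant is `C#[C:9][C@H:2](C)[CH2:6][C:5](C)=O`, a methyl ketone whose carbonyl carbon C5 is joined through the methylene carbon C6 to the stereogenic carbon C2, and C2 carries a methyl group and the alkynyl carbon C9. The products are `[CH2:6]=[CH:2]C` and `C#[C:9][C:5](C)=O`. Read off the drawings, C2-C9 breaks, C6-C5 breaks, C5-C9 forms, and C2-C6 rises to a double bond. The reacting atoms C2, C6, C5 and C9 form a ring of four atoms at the transition state.

From this the forecaster reasoned that the step is a thermal four-centre exchange of carbon-carbon bonds. It reasoned that such an arrangement lacks the cyclic orbital overlap of easy pericyclic steps, so that the step should be electronically disfavoured. The forecaster thought the substituents would help only a little. It pictured the linear alkynyl carbon as a reasonable migrating group that could bridge two centres. The forecaster argued that the carbonyl oxygen could take up some electron density at C5, and that the methyl group on C2 would support the developing unsaturation. Two strong carbon-carbon bonds would have to break at once, so a barrier in the range of forbidden four-centre processes was expected. For the geometry, the forecaster expected the forming C5-C9 contact and the breaking C6-C5 bond to be stretched to a like degree. The forecaster judged the exchange to be symmetric and close to thermoneutral, so the saddle point should lie midway along the path.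

The geometry comes first. The optimised reactant has a C2-C9 distance of 1.47 Å at the reactant end of the path and a C6-C5 distance of 1.53 Å. The saddle point is characterised by a single imaginary frequency of 817i cm-1. The new bond from the alkynyl carbon to the carbonyl carbon appears there as a C5-C9 distance of 1.67 Å at the transition state, against a C5-C9 distance of 1.47 Å at the product end of the path. On this contact, the blind forecast of 2.20 Å for C5-C9 at the transition state came out 0.53 Å too long. The bond between the methylene and the carbonyl carbon is found as a C6-C5 distance of 1.75 Å. The forecast of 2.10 Å for C6-C5 came out 0.35 Å too long. The third bond of the exchange can be set beside it: C2-C9 at the transition state, 2.03 Å, is longer than C6-C5, 1.75 Å.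

How far each bond has come is a question of bond orders, and here by bond order is meant the Wiberg bond order in the IAO basis, by charge the IAO charge, at B3LYP-D3(BJ)/def2-SVP. The structure at the saddle point shows a bond order of 0.71 for C5-C9 at the transition state, a bond order of 0.35 for C2-C9 and a bond order of 0.65 for C6-C5. The bond that becomes the double bond of propene has a bond order of 1.19 for C2-C6. Expressed as progress, C5-C9 stands at 69% of its change in bond order, C2-C9 stands at 67% of its change in bond order, and C6-C5 stands at 33% of its change in bond order. In the calculation along the path C6-C5 lags behind C5-C9, and the path has a single stage. On average the three forming and breaking bonds stand at 56% of their change in bond order at the transition state. As to where the saddle point lies, the blind forecast that the transition state would be central holds: the saddle point is central.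

The charges on the two ends of the migrating bond give a further view. The calculation finds C9 with a charge of -0.04 e at the reactant end of the path and C9 with a charge of -0.12 e at the transition state. Its former partner is C2 with a charge of -0.10 e at the reactant end of the path and C2 with a charge of 0.04 e at the transition state.

What remains is the energy. For what comes next, the level is ωB97M-V/def2-TZVP//B3LYP-D3(BJ)/def2-SVP in the gas phase and the energies are given in electronic energy, unless something else is named; a barrier is counted from the minimum at the reactant end of the path. The fragmentation has a reaction energy of 24.1 kcal/mol in electronic energy between the minima at the two ends of the path at ωB97M-V/def2-TZVP//B3LYP-D3(BJ)/def2-SVP in the gas phase. At this level the step is more uphill than the nearly thermoneutral exchange that the forecaster expected. The climb to the saddle point was evaluated with three functionals on one geometry. The geometry level itself yields an 81.8 kcal/mol barrier in electronic energy above the minimum at the reactant end of the path at B3LYP-D3(BJ)/def2-SVP in the gas phase. A second functional returns an 86.1 kcal/mol barrier in electronic energy above the minimum at the reactant end of the path at M06-2X/def2-TZVP//B3LYP-D3(BJ)/def2-SVP in the gas phase. The reference value is an 86.5 kcal/mol barrier in electronic energy above the minimum at the reactant end of the path at ωB97M-V/def2-TZVP//B3LYP-D3(BJ)/def2-SVP in the gas phase. Against that value, the blind forecast of 65.0 kcal/mol for the barrier in electronic energy above the minimum at the reactant end of the path at ωB97M-V/def2-TZVP//B3LYP-D3(BJ)/def2-SVP in the gas phase came out 21.5 kcal/mol too low.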